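`[CH2:9]=[N+:5]=[N-:3].COC(OC)[CH:2]=[C:1](C)C`

C1 carries two methyl groups and no hydrogen, C2 carries one hydrogen and the dimethyl acetal group, and C9 on the diazo side is a bare methylene end bonded to N5, which is bonded to N3. The reaction as drawn: `[CH2:9]=[N+:5]=[N-:3].COC(OC)[CH:2]=[C:1](C)C>>COC(OC)[C@@H:2]1[CH2:9][N:5]=[N:3][C:1]1(C)C`. C9-C2 and N3-C1 are the two new bonds, C2-C1 drops to a single bond, and C9-N5 drops to a single bond. The new ring has five atoms, with N5 and N3 doubly bonded to each other inside it. The step drawn here, read from left to right, is a 1,3-dipolar cycloaddition of a diazo compound to an alkene.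

The forecaster reasoned that neither the methyl groups nor the acetal group were strong conjugating acceptors, so the barrier should lie above that of a bare alkene. It thought the bond to C1 would create a quaternary carbon, and that the two methyl groups would have to twist out of the way of the incoming dipole. For the whole step, the forecaster judged that two new sigma bonds should repay the lost pi bonds, so the reaction should run clearly downhill. The forecaster argued that a quaternary carbon beside the tertiary carbon with its acetal group would eat into that gain.

So how high is the climb? What follows is electronic energy at ωB97M-V/def2-TZVP on geometries from B3LYP-D3(BJ)/def2-SVP in the gas phase, with each barrier counted from the separated molecules, wherever nothing else is named. The calculation finds a 17.7 kcal/mol barrier at ωB97M-V/def2-TZVP//B3LYP-D3(BJ)/def2-SVP in the gas phase, in electronic energy, above the separated molecules. The blind forecast of 21.0 kcal/mol for the barrier in electronic energy above the separated molecules at ωB97M-V/def2-TZVP//B3LYP-D3(BJ)/def2-SVP in the gas phase was 3.3 kcal/mol too high.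

Now the kinds of energy, starting with the zero-point correction: the step shows a 19.6 kcal/mol barrier at ωB97M-V/def2-TZVP//B3LYP-D3(BJ)/def2-SVP in the gas phase, in electronic energy with zero-point energy, above the separated molecules. At B3LYP-D3(BJ)/def2-SVP in the gas phase, electronic energy with zero-point energy in place of electronic energy raises the barrier, counted from the separated molecules, by 1.9 kcal/mol. The enthalpy of activation is the enthalpy of the saddle point minus that of the separated molecules: electronic energy plus zero-point energy, thermal energy and a pressure-volume term. Here that quantity appears as an 18.6 kcal/mol barrier at ωB97M-V/def2-TZVP//B3LYP-D3(BJ)/def2-SVP in the gas phase, in enthalpy, above the separated molecules. At B3LYP-D3(BJ)/def2-SVP in the gas phase, enthalpy in place of electronic energy moves the barrier, counted from the separated molecules, by 0.9 kcal/mol: the two values count as about the same. Free energy brings a 31.8 kcal/mol barrier at ωB97M-V/def2-TZVP//B3LYP-D3(BJ)/def2-SVP in the gas phase, in free energy (harmonic, 1 atm), above the separated molecules. At B3LYP-D3(BJ)/def2-SVP in the gas phase, free energy (harmonic, 1 atm) in place of electronic energy raises the barrier, counted from the separated molecules, by 14.1 kcal/mol. With the low modes treated after Grimme, the figure is a 31.9 kcal/mol barrier at ωB97M-V/def2-TZVP//B3LYP-D3(BJ)/def2-SVP in the gas phase, in free energy (low modes after Grimme, 1 atm), above the separated molecules. At B3LYP-D3(BJ)/def2-SVP in the gas phase, free energy (low modes after Grimme, 1 atm) in place of electronic energy raises the barrier, counted from the separated molecules, by 14.2 kcal/mol. The other standard state brings a 30.0 kcal/mol barrier at ωB97M-V/def2-TZVP//B3LYP-D3(BJ)/def2-SVP in the gas phase, in free energy (harmonic, 1 M), above the separated molecules and, with the Grimme treatment, a 30.0 kcal/mol barrier at ωB97M-V/def2-TZVP//B3LYP-D3(BJ)/def2-SVP in the gas phase, in free energy (low modes after Grimme, 1 M), above the separated molecules.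

Next, the same geometries under other levels. The barrier in electronic energy above the separated molecules in the gas phase, always with the saddle point and the minima on both sides as optimised at B3LYP-D3(BJ)/def2-SVP, comes to 13.8 kcal/mol at B3LYP-D3(BJ)/def2-SVP, 16.7 kcal/mol at M06-2X/6-311+G(d,p), 19.2 kcal/mol at M06-2X/def2-TZVP, 15.8 kcal/mol at PBE0-D3(BJ)/def2-TZVP and 17.7 kcal/mol at ωB97M-V/def2-TZVP. Each shift is taken against the level of the geometry. Going from B3LYP-D3(BJ)/def2-SVP to M06-2X/6-311+G(d,p)//B3LYP-D3(BJ)/def2-SVP, in electronic energy in the gas phase, raises the barrier, counted from the separated molecules, by 2.9 kcal/mol. Going from B3LYP-D3(BJ)/def2-SVP to M06-2X/def2-TZVP//B3LYP-D3(BJ)/def2-SVP, in electronic energy in the gas phase, raises the barrier, counted from the separated molecules, by 5.4 kcal/mol. Going from B3LYP-D3(BJ)/def2-SVP to PBE0-D3(BJ)/def2-TZVP//B3LYP-D3(BJ)/def2-SVP, in electronic energy in the gas phase, raises the barrier, counted from the separated molecules, by 2.0 kcal/mol.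

Last comes where the step leads. The path closes with a -35.3 kcal/mol reaction energy at ωB97M-V/def2-TZVP//B3LYP-D3(BJ)/def2-SVP in the gas phase, in electronic energy, between the minima at the two ends of the path. The geometry's own level returns a -27.6 kcal/mol reaction energy at B3LYP-D3(BJ)/def2-SVP in the gas phase, in electronic energy, between the minima at the two ends of the path. The separate molecules yield a -40.4 kcal/mol reaction energy at ωB97M-V/def2-TZVP//B3LYP-D3(BJ)/def2-SVP in the gas phase, in electronic energy, between the separate, relaxed molecules of the two sides. The blind forecast of -30.0 kcal/mol for the reaction energy in electronic energy between the separate, relaxed molecules of the two sides at ωB97M-V/def2-TZVP//B3LYP-D3(BJ)/def2-SVP in the gas phase was 10.4 kcal/mol too high.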